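What the forecaster had before it were the structures, the bonds that change, the level and the medium; no number of the calculation was in its view. The step as drawn is `CC(=O)c1ccc([C:4]2=[CH:2][C@H:3]3O[C@@H:5]2[CH:9]=[CH:8]3)cc1>>CC(=O)c1ccc(-[c:4]2[cH:2][cH:3]o[cH:5]2)cc1.[CH:8]#[CH:9]`. As drawn, from left to right, this step is a retro-Diels-Alder loss of an alkyne from a 7-oxanorbornadiene to a furan.

The drawing can be read directly. The oxygen bridges C3 and C5. C3 is also bonded to C2 and C8, and C5 to C4 and C9. C2 and C4 share one double bond, C8 and C9 share the other, and C4 carries a benzene ring with an acetyl group in the para position. C3-C8 and C5-C9 break. The unit of C8 and C9 leaves as the alkyne, and the ring of C2, C3, C4, C5 and the oxygen remains as the furan.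

The forecaster reasoned that furan would be a weak diene and that losing the alkyne would be harder than losing a substituted alkene. The forecaster inferred its figure for the barrier from these two considerations. The forecaster thought the aryl ring on C4 would add a small asymmetry. It reasoned that C5-C9 should stretch slightly beyond C3-C8 since pi character developing at C4 and C5 would spread into the aryl ring. The forecaster pictured both bonds stretched to roughly one length in a single concerted passage. It concluded that the transition state would be central between the bicyclic reactant and the separated fragments.

The geometry comes first. The two breaking bonds begin alike, with a C3-C8 distance of 1.55 Å at the reactant end of the path and a C5-C9 distance of 1.55 Å. The path has a single stage, and the saddle point on it carries a single imaginary frequency of 556i cm-1. The optimised structure there has a C3-C8 distance of 2.24 Å at the transition state. The forecast of 2.18 Å for C3-C8 was 0.06 Å too short, which counts as a hit. The bond from C5 to C9 comes out with a C5-C9 distance of 2.09 Å. The forecast of 2.23 Å for C5-C9 was 0.14 Å too long, which counts as a hit. Set side by side, C3-C8 at the transition state, 2.24 Å, is longer than C5-C9, 2.09 Å. The forecaster's guess that C5-C9 would stretch slightly beyond C3-C8 does not hold. In the motion across the saddle, C3-C8 makes up 43% of the stretching of the two breaking bonds in the imaginary mode, and C5-C9 makes up 57% of the stretching of the two breaking bonds in the imaginary mode.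

How far have the bonds come? Here charges are IAO charges and bond orders are Wiberg bond orders in the IAO basis, at B3LYP-D3(BJ)/def2-SVP. The saddle-point structure shows a C3-C8 bond order of 0.36 at the transition state and a C5-C9 bond order of 0.42. In the remaining ring it has a C3-C2 bond order of 1.34, a C4-C5 bond order of 1.24 and a C2-C4 bond order of 1.46. The departing unit stands at a C9-C8 bond order of 2.49. On its carbons the calculation pairs a charge of -0.16 e on C9 at the reactant end of the path with a charge of -0.21 e on C9 at the transition state, and a charge of -0.16 e on C8 at the reactant end of the path with a charge of -0.22 e on C8 at the transition state. Expressed as progress, C3-C8 stands at 63% of its change in bond order, and C5-C9 stands at 56% of its change in bond order. On average the two breaking bonds stand at 60% of their change in bond order. As to the character of the saddle point, the blind forecast that the transition state would be central holds: this is a central transition state.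

What remains is the energy. For what follows, the level is ωB97X-D/def2-SVP//B3LYP-D3(BJ)/def2-SVP in the gas phase and the energies are given in electronic energy, unless something else is named; a barrier is counted from the minimum at the reactant end of the path. The calculation assigns the step a 15.6 kcal/mol reaction energy in electronic energy between the minima at the two ends of the path at ωB97X-D/def2-SVP//B3LYP-D3(BJ)/def2-SVP in the gas phase. For the height of the saddle point, the barrier in electronic energy above the minimum at the reactant end of the path in the gas phase, always with the saddle point and the minima on both sides as optimised at B3LYP-D3(BJ)/def2-SVP, comes to 36.8 kcal/mol at B3LYP-D3(BJ)/def2-SVP, 42.4 kcal/mol at PBE0-D3(BJ)/def2-SVP, 41.6 kcal/mol at ωB97M-V/def2-TZVP, 42.1 kcal/mol at ωB97X-D/def2-TZVP and 43.4 kcal/mol at ωB97X-D/def2-SVP. The blind forecast of 35.0 kcal/mol for the barrier in electronic energy above the minimum at the reactant end of the path at ωB97X-D/def2-SVP//B3LYP-D3(BJ)/def2-SVP in the gas phase was 8.4 kcal/mol too low.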